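Start with `C=C/[CH:1]=[N+:6](\C)[CH2-:7]`, a chain of three reacting atoms with nitrogen in the middle. C1 carries a vinyl group and one hydrogen and is double-bonded to N6, which bears the formal positive charge and a methyl group. C7 is a bare methylene end with two hydrogens and the formal negative charge. The partner is `COC(=O)OC[C:9]#[CH:4]`, a terminal alkyne. C4, at its end, carries only a hydrogen. C9 carries a methylene group, and that methylene leads through an oxygen atom to the methyl carbonate group.

Which bonds can form between these two molecules? Each end of the three-atom chain can meet either end of the triple bond, and two pairings close a ring. One of them is `C=C/[CH:1]=[N+:6](\C)[CH2-:7].COC(=O)OC[C:9]#[CH:4]>>C=C[C@H:1]1[N:6](C)[CH2:7][C:9](COC(=O)OC)=[CH:4]1`. There C1-C4 and C7-C9 form, and the name of this route is the substituted carbon at unsubstituted carbon path. The other is `C=C/[CH:1]=[N+:6](\C)[CH2-:7].COC(=O)OC[C:9]#[CH:4]>>C=C[C@@H:1]1[N:6](C)[CH2:7][CH:4]=[C:9]1COC(=O)OC`. There C1-C9 and C7-C4 form, and this route is the substituted carbon at substituted carbon path. Each product holds a ring of five atoms, with the vinyl group on C1. In each, C1-N6 drops to a single bond and C4-C9 stands in the ring as a double bond. Where C1 joins C4, the ring neighbour of C1 carries a hydrogen. Where C1 joins C9, the ring neighbour of C1 carries the methylene with its carbonate.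

Which pairing would have the lower barrier, judged from the structures alone? The forecaster reasoned that the vinyl group would weight the highest filled orbital of the three-atom chain toward C1. The forecaster thought that the carbonate-bearing methylene would polarize the alkyne only mildly. The forecaster reasoned that the larger empty-orbital coefficient would sit on C4. Matching these two coefficients would point to C1-C4 and C7-C9. C4 should also be the more accessible end of the alkyne. The forecaster argued that C1-C9 would bring the vinyl group and the carbonate-bearing methylene into the same region of the forming ring. The forecaster expected that the substituted carbon at unsubstituted carbon path would have the lower barrier.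

Here the level is ωB97M-V/def2-TZVP//B3LYP-D3(BJ)/def2-SVP in the gas phase, energies are told in electronic energy and a barrier is measured from the separated molecules, save where something else is named. On the two barriers, the blind forecast that the substituted carbon at unsubstituted carbon path would have the lower barrier does not hold: the barrier in electronic energy above the separated molecules at ωB97M-V/def2-TZVP//B3LYP-D3(BJ)/def2-SVP in the gas phase on the substituted carbon at unsubstituted carbon path, -3.0 kcal/mol, and that on the substituted carbon at substituted carbon path, -3.0 kcal/mol, are about the same.

How wide is the gap between them? Set side by side in the calculation, the barrier in electronic energy above the separated molecules at ωB97M-V/def2-TZVP//B3LYP-D3(BJ)/def2-SVP in the gas phase of the substituted carbon at substituted carbon path and that of the substituted carbon at unsubstituted carbon path lie 0.0 kcal/mol apart, which counts as about the same. The substituted carbon at unsubstituted carbon path and the substituted carbon at substituted carbon path lie too close to name a winner.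

What do the two saddle points look like? At each of them the reacting atoms form a ring of five atoms. The bond orders are of Wiberg's kind, in the IAO basis, at B3LYP-D3(BJ)/def2-SVP.

Taking the two new bonds in turn, C1-C4 at the transition state of the substituted carbon at unsubstituted carbon path, 2.44 Å, and C7-C9, 2.45 Å, are about the same. In bond order, C1-C4 has made 20% of its change in bond order at the transition state of the substituted carbon at unsubstituted carbon path, and C7-C9 has made 20% of its change in bond order. C7-C9 and C1-C4 are about equally far along at the transition state of the substituted carbon at unsubstituted carbon path.

Across the rival saddle point, C1-C9 at the transition state of the substituted carbon at substituted carbon path, 2.64 Å, is longer than C7-C4, 2.35 Å. The bond orders there add two figures: C1-C9 has made 15% of its change in bond order at the transition state of the substituted carbon at substituted carbon path, and C7-C4 has made 23% of its change in bond order.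

Where does each saddle point stand on its way from the separated molecules to the ring? In the optimised structures, the transition state is early in both paths.

A second pair of barriers belongs to the same two saddle points, and the barrier in electronic energy above the separated molecules at B3LYP-D3(BJ)/def2-SVP in the gas phase on the substituted carbon at unsubstituted carbon path, -4.6 kcal/mol, is higher than that on the substituted carbon at substituted carbon path, -6.4 kcal/mol.

What remains is the pair of products, each with its ring closed. The reaction energy in electronic energy between the separate, relaxed molecules of the two sides at ωB97M-V/def2-TZVP//B3LYP-D3(BJ)/def2-SVP in the gas phase on the substituted carbon at unsubstituted carbon path, -86.1 kcal/mol, and that on the substituted carbon at substituted carbon path, -86.7 kcal/mol, are about the same.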